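Five atoms make up the ring in which the bonds change, and a sceptic starts by checking them on the drawing: `C=C/[CH:7]=[N+:6](/C)[CH2-:5].C/[CH:4]=[CH:1]\CC#N>>C=C[C@H:7]1[N:6](C)[CH2:5][C@@H:1](CC#N)[C@H:4]1C`. The step drawn here, read from left to right, is a 1,3-dipolar cycloaddition of an azomethine ylide to an alkene. On the left, C7, N6 and C5 belong to one partner. C7 carries a vinyl group and stands double-bonded to N6; N6 carries a methyl group and the formal positive charge; C5 is a methylene end with the formal negative charge. C4 and C1 belong to the other partner and share a double bond; C4 carries a methyl group, C1 a cyanomethyl group.

Check the right side atom by atom. Every atom of the left side is still there. C7 is now joined to C4, and C5 to C1, so a ring of C7, N6, C5, C1 and C4 closes. C7-C4 and C5-C1 are the two new bonds. C7-N6 drops to a single bond, and C4-C1 drops to a single bond. N6 and C5 carry no formal charge on the right. C7, C4 and C1 are drawn as defined stereocentres, three in all. The vinyl group stays on C7, the methyl group on C4, the cyanomethyl group on C1. The transition state on this path is exo, with that methyl group as the reference group.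

A drawing carries no energies and no distances, though. Terms come first: unless something else is named, barriers are counted from the complex of the two partners and given in electronic energy, in the gas phase, at B3LYP-D3(BJ)/def2-SVP. For the bonds, bond orders are Wiberg bond orders in the IAO basis.

Where along the path does the transition state lie? The transition state is reached at 35% of the stretch of the path in which the bonds change. What do C7-C4 and C5-C1 look like there? 35% into the stretch of the path in which the bonds change, the electronic energy at B3LYP-D3(BJ)/def2-SVP in the gas phase stands at 5.7 kcal/mol above the complex of the two partners; C7-C4 is 2.55 Å long (bond order 0.24), C5-C1 is 2.32 Å long (0.32). And how high is that top when taken as a barrier? The calculation arrives at a barrier of 5.7 kcal/mol at B3LYP-D3(BJ)/def2-SVP in the gas phase, in electronic energy, above the complex of the two partners. Beside it stands a barrier of 6.9 kcal/mol at ωB97M-V/def2-TZVP//B3LYP-D3(BJ)/def2-SVP in the gas phase, in electronic energy, above the complex of the two partners.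

How far have the two new bonds come at that point, and does that count as early or late? At the transition state the two forming bonds stand, on average, at 27% of their change in bond order; under 40% counts as early and over 60% as late, so it is early; the per cent of the stretch measures something else, the place on the way. The path runs in one stage.

How do C7-C4 and C5-C1 stand further along? 97% into the stretch of the path in which the bonds change, the electronic energy at B3LYP-D3(BJ)/def2-SVP in the gas phase stands at 36.5 kcal/mol below the complex of the two partners; C7-C4 is 1.80 Å long (bond order 0.86), C5-C1 is 1.60 Å long (0.95). At 97% of that stretch the path is not yet at its end: the energy there lies 9.8 kcal/mol above the minimum at the product end of the path. The calculation gives a reaction energy of -46.3 kcal/mol at B3LYP-D3(BJ)/def2-SVP in the gas phase, in electronic energy, between the minima at the two ends of the path. For steps of this kind the more reliable ωB97M-V/def2-TZVP puts the reaction energy about 9 kcal/mol lower than B3LYP-D3(BJ)/def2-SVP does, which would make it about -55 kcal/mol for this step.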